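`Clc1cccc(S[C:7]([O:3][CH2:5][CH:9]=[CH2:4])=[S:2])c1`

The bonds to look for are the ones made and broken at S2, C4, O3 and C5 in this drawing: `Clc1cccc(S[C:7]([O:3][CH2:5][CH:9]=[CH2:4])=[S:2])c1>>Clc1cccc(S[C:7](=[O:3])[S:2][CH2:4][CH:9]=[CH2:5])c1`. As drawn, from left to right, this step is a [3,3] rearrangement of an O-allylic thiono compound to the S-allylic thiolo compound, drawn as one step.

S2-C4 forms and O3-C5 breaks. The reactant has C7 at its centre, a carbon with three neighbours: S2 on a double bond, O3 on a single bond, and an unlabelled sulfur that carries a benzene ring with chlorine meta to that sulfur. O3 holds an allyl group through C5, a methylene carbon; C9 carries one hydrogen, and C4 is the methylene end of the carbon-carbon double bond. C7-O3 rises to a double bond and S2-C7 drops to a single bond. In the three-carbon chain, C5-C9 rises to a double bond and C9-C4 drops to a single bond. The product has two sulfur atoms on C7, one bearing the aryl ring and the other, S2, bearing the allyl group through C4, with C5 now the methylene end of the alkene. At the saddle point the reacting atoms S2, C7, O3, C5, C9 and C4 form a ring of six atoms, in a boat shape.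

Every barrier is taken from the reactant at its lowest located minimum; every structure stays as optimised in the gas phase; a solvent model changes the energy alone; barriers are told in electronic energy, at B3LYP-D3(BJ)/def2-SVP. The barrier of this step is 25.3 kcal/mol in the gas phase, 23.2 kcal/mol in a conductor-like polarizable continuum model of acetonitrile, and the shift is -2.1 kcal/mol. In the class as counted, 367 steps, eight of ten shifts lie from -2.5 kcal/mol to -0.5 kcal/mol, around a median of -1.6 kcal/mol; this step is one of the counted; it lies within that span. For a further step that belongs to this class, the estimate of the barrier in the conductor-like model of acetonitrile is the value in the gas phase less 1.6 kcal/mol, in most cases within 1.1 kcal/mol, the span's greatest distance from the median; the margin tells how well the one medium's barrier can stand in for the other's, nothing on the continuum model's accuracy; more than half of the median shift is margin here (1.1 kcal/mol of 1.6 kcal/mol): the direction carries to a further step, the size much less so. Taking this step as the case, 25.3 kcal/mol less 1.6 kcal/mol is 23.7 kcal/mol; the barrier computed in the conductor-like model of acetonitrile is 23.2 kcal/mol, so that 0.5 kcal/mol lies between the two, inside the margin; without the 1.6 kcal/mol of the rule the gap is 2.1 kcal/mol.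

How often such an estimate holds was counted on some computed cases of the class; for further cases it may hold less often.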